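`CO[C:2](C)=[C:7]=O.COC(C[CH:6]=[O:9])OC`

C2 bears a methyl group and a methoxy group and is double-bonded to C7, the central ketene carbon, which carries the ketene oxygen. C6 is an aldehyde carbon, double-bonded to O9, and a methylene group joins it to a carbon with two methoxy groups. The step as drawn is `CO[C:2](C)=[C:7]=O.COC(C[CH:6]=[O:9])OC>>COC(C[C@@H:6]1[C@:2](C)(OC)[C:7](=O)[O:9]1)OC`. As drawn, from left to right, this step is a [2+2] cycloaddition of a ketene with a carbonyl compound to a beta-lactone. C2-C6 and C7-O9 form. C2-C7 drops to a single bond, and C6-O9 drops to a single bond. The product holds a four-membered ring.

The forecaster reasoned that the methoxy group on C2 should help C2 bond to C6 and so lower the barrier. The forecaster reasoned that the two molecules would pay for lost translational and rotational freedom. For the overall energy, trading the pi bonds of both partners for sigma bonds should release energy. The forecaster thought that the new ring and the lost ketene stabilisation would give part of that back.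

Numbers need a convention: unless something else is named, an energy here is an electronic energy at ωB97M-V/def2-TZVP on geometries from B3LYP-D3(BJ)/def2-SVP in the gas phase, and a barrier is counted from the separated molecules. The calculation assigns the step a barrier in electronic energy above the separated molecules at ωB97M-V/def2-TZVP//B3LYP-D3(BJ)/def2-SVP in the gas phase that comes to 18.8 kcal/mol. The blind forecast of 26.0 kcal/mol for the barrier in electronic energy above the separated molecules at ωB97M-V/def2-TZVP//B3LYP-D3(BJ)/def2-SVP in the gas phase was 7.2 kcal/mol too high.

Zero-point energy is the first correction. With it the step shows a barrier in electronic energy with zero-point energy above the separated molecules at ωB97M-V/def2-TZVP//B3LYP-D3(BJ)/def2-SVP in the gas phase that comes to 19.8 kcal/mol. The enthalpy of activation is the enthalpy of the transition state minus the enthalpy of the starting point. For this step it is a barrier in enthalpy above the separated molecules at ωB97M-V/def2-TZVP//B3LYP-D3(BJ)/def2-SVP in the gas phase that comes to 19.2 kcal/mol. Going from electronic energy to enthalpy at B3LYP-D3(BJ)/def2-SVP in the gas phase moves the barrier, counted from the separated molecules, by 0.5 kcal/mol, which counts as about the same.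

The next kind of energy gives the step a barrier in free energy (harmonic, 1 atm) above the separated molecules at ωB97M-V/def2-TZVP//B3LYP-D3(BJ)/def2-SVP in the gas phase that comes to 32.2 kcal/mol. Going from electronic energy to free energy (harmonic, 1 atm) at B3LYP-D3(BJ)/def2-SVP in the gas phase raises the barrier, counted from the separated molecules, by 13.5 kcal/mol. The treatment of the low modes is a further choice. With that treatment the step has a barrier in free energy (low modes after Grimme, 1 atm) above the separated molecules at ωB97M-V/def2-TZVP//B3LYP-D3(BJ)/def2-SVP in the gas phase that comes to 33.6 kcal/mol. The standard state is the last choice. The two values for it are a barrier in free energy (harmonic, 1 M) above the separated molecules at ωB97M-V/def2-TZVP//B3LYP-D3(BJ)/def2-SVP in the gas phase that comes to 30.3 kcal/mol and a barrier in free energy (low modes after Grimme, 1 M) above the separated molecules at ωB97M-V/def2-TZVP//B3LYP-D3(BJ)/def2-SVP in the gas phase that comes to 31.7 kcal/mol.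

The count has a second starting point. From there the step has a barrier in electronic energy above the complex of the two partners at ωB97M-V/def2-TZVP//B3LYP-D3(BJ)/def2-SVP in the gas phase that comes to 23.6 kcal/mol. Beside it stands a barrier in free energy (low modes after Grimme, 1 atm) above the complex of the two partners at ωB97M-V/def2-TZVP//B3LYP-D3(BJ)/def2-SVP in the gas phase that comes to 25.3 kcal/mol.

Now the end of the step. The path closes with a reaction energy of -39.3 kcal/mol in electronic energy between the minima at the two ends of the path at ωB97M-V/def2-TZVP//B3LYP-D3(BJ)/def2-SVP in the gas phase, next to a reaction energy of -36.3 kcal/mol in electronic energy between the minima at the two ends of the path at B3LYP-D3(BJ)/def2-SVP in the gas phase. The step as a whole has a reaction energy of -45.2 kcal/mol in electronic energy between the separate, relaxed molecules of the two sides at ωB97M-V/def2-TZVP//B3LYP-D3(BJ)/def2-SVP in the gas phase. The blind forecast of -22.0 kcal/mol for the reaction energy in electronic energy between the separate, relaxed molecules of the two sides at ωB97M-V/def2-TZVP//B3LYP-D3(BJ)/def2-SVP in the gas phase was 23.2 kcal/mol too high.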